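`C1C[N+:4]([O-:2])=[CH:1]C1.C[C:7](C)=[CH:8]C(F)F`

Student: What happens to this ring-forming reaction when the difluoromethyl group on C8 is replaced by a trifluoromethoxy group?

Tutor: Begin with what stays the same. Both reactions use the same five-membered ring partner, `[O-:2][N+:4]1=[CH:1]CCC1`, in which N4 carries O2 and is double-bonded to C1. In both, the alkene has two methyl groups on C7 and one hydrogen on C8. Here is the difluoromethyl case as drawn: `C1C[N+:4]([O-:2])=[CH:1]C1.C[C:7](C)=[CH:8]C(F)F>>C[C:7]1(C)[C@@H:1]2CCC[N:4]2[O:2][C@@H:8]1C(F)F`. Two bonds form in the same step, C1-C7 and O2-C8. C1, N4, O2, C8 and C7 end up in a new ring of five atoms. C1-N4 drops to a single bond. C7-C8 drops to a single bond as well.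

Now the one difference. The two alkenes are `C[C:7](C)=[CH:8]C(F)F` and `C[C:7](C)=[CH:8]OC(F)(F)F`. In the first, the atom attached to C8 is the carbon of the difluoromethyl group; in the second, it is the oxygen of the trifluoromethoxy group. The change therefore sits directly on an atom that gains a bond, and C7, the other alkene carbon, is its neighbour.

That leaves three questions. How high is the barrier with each group? What do the two new bonds look like at each transition state? Where does each reaction end?

Take the barrier to begin with. Here the level is ωB97M-V/def2-TZVP//B3LYP-D3(BJ)/def2-SVP in the gas phase, energies are told in electronic energy and a barrier is measured from the separated molecules, save where something else is named. From the difluoromethyl member to the trifluoromethoxy member the barrier in electronic energy above the separated molecules at ωB97M-V/def2-TZVP//B3LYP-D3(BJ)/def2-SVP in the gas phase goes up by 1.9 kcal/mol, from 14.5 kcal/mol to 16.4 kcal/mol.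

Next, look at each transition state. The group stands on C8. The bond to ask about is therefore O2-C8, and then C1-C7, the new bond at the other alkene carbon. The optimised structures have C1-C7 at 2.15 Å and O2-C8 at 2.02 Å at the transition state of the difluoromethyl member, and C1-C7 at 2.19 Å and O2-C8 at 2.01 Å at the transition state of the trifluoromethoxy member.

How do the two compare in the progress of their bonds? For this, bond orders are Wiberg bond orders in the IAO basis, at B3LYP-D3(BJ)/def2-SVP. On that footing, the two members are about the same in the O2-C8 distance, the mean share of their change in bond order that the two forming bonds have made and the synchronicity, all at the transition state.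

What about the other new bond, taken alone? C1-C7 at the transition state of the difluoromethyl member, 2.15 Å, is shorter than that bond at the transition state of the trifluoromethoxy member, 2.19 Å.

Now the end of the path, with the ring closed. The reaction energy in electronic energy between the separate, relaxed molecules of the two sides at ωB97M-V/def2-TZVP//B3LYP-D3(BJ)/def2-SVP in the gas phase for the trifluoromethoxy member, -37.9 kcal/mol, is lower than that for the difluoromethyl member, -31.3 kcal/mol.

The geometries carry energies of their own as well, and there the barrier in electronic energy above the separated molecules at B3LYP-D3(BJ)/def2-SVP in the gas phase for the difluoromethyl member, 7.9 kcal/mol, is lower than that for the trifluoromethoxy member, 10.1 kcal/mol.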